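`[CH:4]#[N+:5][NH-:7].C1CC1[CH:1]=[CH2:2]`

Look with me at the ring of reacting atoms: C1, C2, C4, N5 and N7, five of them, and every bond that matters today lies on that ring. One partner is `[CH:4]#[N+:5][NH-:7]`, a chain of three heavy atoms in which N5 carries the formal positive charge and N7 the formal negative one. The other partner is `C1CC1[CH:1]=[CH2:2]`, an alkene whose C1 bears a cyclopropyl group while C2 is a plain methylene end. The product is `C1CC1[C@@H:1]1[NH:7][N:5]=[CH:4][CH2:2]1`.

What has to happen? Read it off the drawings. C4-C2 forms, and N7-C1 forms, and with these two new bonds the ring is closed. C2-C1 drops to a single bond. C4-N5, drawn triple in the reactant, is drawn double in the product. The cyclopropyl ring is carried along on C1 and is untouched in the drawing.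

That leaves you with three questions. Where on the path does the transition state lie? How high is it? And how do the two new bonds stand at each place where we stop?

We need two conventions in hand. On energies, the level is B3LYP-D3(BJ)/def2-SVP in the gas phase and the energies are given in electronic energy, unless something else is named; a barrier is counted from the complex of the two partners. On the bonds, the charges are IAO charges and the bond orders are of Wiberg's kind, in the IAO basis.

Now walk along the path from the reactant end, and keep your eyes on the two gaps, the one between C4 and C2 and the one between N7 and C1. Where is the top? In the calculation the transition state comes at 32% of the stretch of the path in which the bonds change. Stop there and look at both gaps: 32% into the stretch of the path in which the bonds change, the electronic energy at B3LYP-D3(BJ)/def2-SVP in the gas phase stands at 10.6 kcal/mol above the complex of the two partners; C4-C2 is 2.27 Å long (bond order 0.28), N7-C1 is 2.49 Å long (0.20). How is such a place to be named? Judged by how far the bond changes have come, the transition state is early.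

So how high is the climb? The path's own top corresponds to a 10.6 kcal/mol barrier in electronic energy above the complex of the two partners at B3LYP-D3(BJ)/def2-SVP in the gas phase. Energies recomputed on the same geometries yield a 12.5 kcal/mol barrier in electronic energy above the complex of the two partners at ωB97M-V/def2-TZVP//B3LYP-D3(BJ)/def2-SVP in the gas phase.

Next, ask of each new bond where on the path its change reaches the midpoint. For the carbon-carbon bond, C4-C2 reaches half of its change at 46% of the stretch of the path in which the bonds change. For the nitrogen-carbon bond, N7-C1 reaches half of its change at 56% of that stretch. Is there any pause on the way, any plateau between them? The computed answer is that along the path the bonds change in one stage.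

Past the top, what remains to look at? The same two distances once again, now at the product end, and the energy that goes with them. You have the ring of the product drawn in front of you, with C1 bonded to N7 and C2 bonded to C4; check the closing stretch of the path against that drawing: 98% into the stretch of the path in which the bonds change, the electronic energy at B3LYP-D3(BJ)/def2-SVP in the gas phase stands at 43.9 kcal/mol below the complex of the two partners; C4-C2 is 1.53 Å long (bond order 1.00), N7-C1 is 1.72 Å long (0.87).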